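Which bonds have to be made and broken in `c1coc([C:5]2=[CH:7][CH2:3][CH2:2]2)n1>>c1coc([C:5]([CH:7]=[CH2:3])=[CH2:2])n1`? C2-C3 breaks. It is the single bond between the two methylene carbons of the reactant, and it is the only bond that is lost. No new bond joins two atoms that were unconnected. The other three changes are changes of order: C2-C5 rises to a double bond, C7-C3 rises to a double bond, and C5-C7 drops to a single bond.

What does the reactant look like? The reactant `[CH:7]1=[C:5](c2ncco2)[CH2:2][CH2:3]1` holds a four-membered carbocycle with one double bond in it. Going round this cycle, one meets C5, C7, C3, C2 and then C5 again. C5 carries the oxazole ring, attached through the ring carbon that stands between oxygen and nitrogen. C7 carries one hydrogen, and C3 and C2 carry two each.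

What comes out at the other end? Cutting C2-C3 leaves an open chain of four carbons, running C2, C5, C7, C3. The product `[CH2:3]=[CH:7][C:5](=[CH2:2])c1ncco1` is a diene: the double bonds C2-C5 and C7-C3 are joined through the single bond C5-C7. C2 and C3 are now methylene ends, and C5 is an inner carbon of the diene that still bears the oxazole ring. That ring is the one ring left in the product.

Does anything enter or leave? Reactant and product are isomers, with one molecule at each end of the step. All four bonds that change lie between the same four carbons, and the oxazole ring is a substituent on C5 throughout.

How high is the barrier to this opening?

Energies are electronic, at B3LYP-D3(BJ)/def2-SVP; the barrier is counted from the minimum at the reactant end of the path; each number in a solvent rests on single points at the gas-phase geometries and is set against the gas phase; 0.5 kcal/mol or less counts as about the same.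

In the calculation, the path from the reactant to the diene carries a barrier of 35.1 kcal/mol in the gas phase.

With the conductor-like model, acetonitrile lowers the barrier by 0.3 kcal/mol; toluene lowers it by 0.2 kcal/mol: both count as about the same as in the gas phase.

With SMD, acetonitrile raises the barrier by 0.7 kcal/mol; toluene raises it by 1.0 kcal/mol.

Between the conductor-like model and SMD the barrier differs most for toluene: by 1.2 kcal/mol, SMD's being the higher.

By charge is meant the IAO charge.

The labelled atoms, as drawn, are the two methylene carbons C2 and C3, the substituted carbon C5 and its neighbour C7: C2-C3 breaks, C2-C5 and C7-C3 rise to double bonds, and C5-C7 drops to a single bond.

Signs aside, the labelled atoms bear about as much charge at the transition state as at the reactant end of the path.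

Of every 100 steps computed alike whose labelled atoms bear about as much charge, signs aside, at the transition state, acetonitrile in the conductor-like model lowers the barrier in 51, leaves it about the same in 33 and raises it in 16: this step is one of the 33 with about the same barrier; in SMD acetonitrile raises this step's barrier.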